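Take `CC(C)/[CH:8]=[S+:5]/[O-:6].c1coc([C:1]#[CH:7])n1>>CC(C)[C@@H:8]1[S:5][O:6][CH:7]=[C:1]1c1ncco1`: the bonds to make are C8-C1 and O6-C7, so two new bonds form, each joining one molecule to the other. C8-S5 drops to a single bond, and C1-C7 drops to a double bond. S5-O6 is drawn as a single bond on both sides of the arrow, and no bond breaks outright in the drawing.

Now the two molecules. The first is a sulfine. Its carbon, C8, carries one hydrogen and an isopropyl group and is double-bonded to S5. S5 is drawn with a formal plus charge, and O6, bonded to S5, with a formal minus charge. The second molecule is an alkyne with one hydrogen at its open end: C7 bears that hydrogen, and C1 bears an oxazole ring. That oxazole is a five-membered ring, attached through the carbon that lies between its ring oxygen and its ring nitrogen.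

The step drawn here, read from left to right, is a 1,3-dipolar cycloaddition of a sulfine (a thiocarbonyl oxide) to an alkyne.

A walk round the product tells the story. Start at C8 and go to S5, on to O6, on to C7, on to C1, and back to C8. That walk closes a five-membered ring holding sulfur and oxygen side by side. S5 and O6 carry no formal charge in the product. C7 still has its hydrogen, now on a ring carbon joined to O6. C1 still has the oxazole ring, and the double bond between C1 and C7 stays inside the new ring. C8 now has four different partners: its hydrogen, the isopropyl group, S5 and C1. It is drawn as a stereocentre with a defined configuration. The two groups that a chemist notices on the product stand on neighbouring ring atoms, the isopropyl group on C8 and the oxazole ring on C1, at the two ends of the new C8-C1 bond.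

At the saddle point, the reacting atoms C8, S5, O6, C7 and C1 form a ring of five atoms.

At B3LYP-D3(BJ)/def2-SVP in the gas phase: electronic energies, counted from the complex of the two partners; a bond's progress is the share made of its change in Wiberg bond order between the path's two ends.

16.6 kcal/mol is the barrier, -63.7 kcal/mol the reaction energy.

The saddle point has C8-C1 at 2.41 Å (bond order 0.27) and O6-C7 at 1.98 Å (bond order 0.38).

At the saddle point the two forming bonds have come 30% of their way on the mean; its class, 405 steps computed alike, has a median of 30%, with eight of ten from 28% to 31%: this step lies at that median.

Halved at the median of their reaction energies, -57.5 kcal/mol, these steps show a median of 29% at the saddle points of the more downhill half and of 30% in the other half: within a point of each other: in this class the two halves do not part; this step is of the more downhill half.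

Three classes computed alike, in the order of their median reaction energies, each with that median and with the median of how far the bonds have come at its saddle points: this step's own class, 405 steps: -57.5 kcal/mol, 30%; 434 steps of the kind a 1,3-dipolar cycloaddition of an azide to an alkene: -21.0 kcal/mol, 35%; 632 steps of the kind an electrocyclic ring opening of a cyclobutenone to a vinylketene: -1.5 kcal/mol, 59%.

On a next step of this step's class allow for 2 points to either side of the class's median: eight of ten or more of its steps lie within that. A basis as small as def2-SVP describes oxidised sulfur poorly. On the same geometries the more reliable ωB97M-V/def2-TZVP gives this step a barrier of 24.1 kcal/mol and a reaction energy of -54.0 kcal/mol. At ωB97M-V/def2-TZVP the median reaction energy for this step's class would be about -50 kcal/mol in place of -57.5 kcal/mol.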